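Take the reaction as drawn, and read the groups at its reacting atoms straight off the structures: `C[N:8]([C:6](c1cccnc1)=[O:4])[Si:9](C)(C)C>>C/[N:8]=[C:6](\c1cccnc1)[O:4][Si:9](C)(C)C`. As drawn, from left to right, this step is a 1,3-shift of a silyl group from nitrogen to oxygen.

What sits on the nitrogen? N8 carries three groups: a methyl group, the trimethylsilyl group through Si9, and the carbonyl carbon C6. And what sits on C6? It bears O4 as a double-bonded oxygen, then N8, then a pyridine ring. That ring has six atoms, one of them a ring nitrogen, and the carbon that joins it to the rest of the molecule stands one atom away from that ring nitrogen. You are looking, then, at an amide with a silicon atom on its nitrogen. What about O4? In the reactant, its one neighbour is C6. And Si9? Its three methyl groups stay on it throughout, and its fourth bond goes to N8.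

Which bonds change, and between which atoms? Si9-N8 breaks. Si9-O4 forms. N8-C6 rises to a double bond. C6-O4 drops to a single bond. You can see that two of these bonds are bonds to silicon, and two lie within the amide unit. The pyridine ring and the methyl group on N8 are untouched as drawn.

What is new in the product? Si9 now stands on O4, and N8 keeps only its methyl group beside the double bond to C6; the compound is a silyl imidate.

Electronic energies in the gas phase, barriers from the reactant at its lowest located minimum; both levels on geometries from B3LYP-D3(BJ)/def2-SVP. The barrier of this step: 16.2 kcal/mol at M06-2X/def2-TZVP; 15.0 kcal/mol at ωB97M-V/def2-TZVP; the move, -1.2 kcal/mol. Among the 92 steps of its class computed alike the median move is -1.3 kcal/mol; between -1.7 kcal/mol and -0.8 kcal/mol lie eight of ten: this step lies inside that span. A next step of this class computed alike: its barrier at M06-2X/def2-TZVP plus the class's median, give or take 0.5 kcal/mol, is what to expect at ωB97M-V/def2-TZVP: it held in eight of ten or more of these steps. This step's own sum, 14.9 kcal/mol, misses its barrier at ωB97M-V/def2-TZVP by 0.1 kcal/mol: within the allowance; taken as it is, the barrier at M06-2X/def2-TZVP misses that at ωB97M-V/def2-TZVP by 1.2 kcal/mol; this step is itself among the 92 steps counted.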